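The forecaster reasoned, on seeing the two structures, that this would be a shift of the imine carbon from one end of a three-carbon unit to the other. The starting material is `[H]/N=C(/C)C(=C)/C(O)=C\N` and the product is `[H]/N=C(/C)[C@@H](N)C(O)=C=C`; with the labels on, the step reads `[H]/N=[C:6](/C)[C:5](=C)/[C:3](O)=[CH:4]\N>>[H]/N=[C:6](/C)[C@@H:4](N)[C:3](O)=[C:5]=C`. C6 is the imine carbon and carries a methyl group. In the reactant it is attached to C5, which also bears the terminal methylene group. C3 carries the hydroxy group and stands between C5 and C4. C4 carries the amino group. As drawn, C5-C6 breaks and C6-C4 forms. C3-C4 drops to a single bond, C3-C5 rises to a double bond, and the product has an allene unit running through C5.

The forecaster mistakenly thought that the amino group would make C4 a nucleophilic end able to reach for the imine carbon, whereas an amino group on a double bond makes the far carbon, here C3, nucleophilic. It reasoned that the electrons of the old bond would be pushed back toward C5 as the new bond grew. The forecaster pictured the migrating carbon bridging both ends in a tight arrangement, and it expected both partial bonds to be stretched to about the same degree. The forecaster argued that such a shift should cost a lot of energy, and it expected the amino and hydroxy groups to soften that cost somewhat. It reasoned that the product would give up the conjugated arrangement of the reactant, so the step should run against the energy gradient. The forecaster inferred that the saddle point would then lie toward the product side, with the new bond expected to be the shorter of the two.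

Now to the geometry that the calculation delivers. The reacting atoms C3, C4, C5 and C6 form a ring of four atoms at the transition state. The optimised saddle point has a single imaginary frequency of 377i cm-1, and in that motion C5-C6 makes up 55% of the stretching of the two forming and breaking bonds in the imaginary mode. The bond being made comes up for inspection with its end value as a reference: the product has C6-C4 at 1.54 Å at the product end of the path. At the top of the path the structure shows C6-C4 at 2.40 Å at the transition state. On this distance, the forecast of 2.00 Å for C6-C4 came out 0.40 Å too short. The departing bond starts from an ordinary value, with C5-C6 at 1.51 Å at the reactant end of the path. At the saddle point one finds C5-C6 at 2.27 Å at the transition state. The forecast of 2.12 Å for C5-C6 came out 0.15 Å too short, which counts as a hit. The guess that the new bond would be the shorter of the two does not hold.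

How much bonding is left in these two contacts? A word on definitions is needed here: the charges are IAO charges and the bond orders are of Wiberg's kind, in the IAO basis. The saddle point keeps a C5-C6 bond order of 0.22 at the transition state and has a C6-C4 bond order of 0.16. The two bonds of the backbone show a C3-C5 bond order of 1.14 and a C3-C4 bond order of 1.25. Expressed as progress, C5-C6 stands at 80% of its change in bond order, while C6-C4 stands at 16% of its change in bond order. As an average, the two forming and breaking bonds have made 48% of their change in bond order on average. Regarding where the saddle point sits along the path, the blind forecast that the transition state would be late does not hold: this is a central transition state.

The charges tell where the electrons go while C6 is in transit. C5 is the atom to look at: the reactant has C5 with a charge of -0.05 e at the reactant end of the path, and the saddle point has C5 with a charge of -0.31 e at the transition state. The migrating carbon itself appears as C6 with a charge of 0.17 e at the reactant end of the path and then as C6 with a charge of 0.24 e at the transition state.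

What remains is the cost in energy. For the convention, energies are given in electronic energy at B3LYP-D3(BJ)/def2-SVP in the gas phase, unless something else is named, and a barrier is counted from the minimum at the reactant end of the path. Across the whole step the computed profile has a reaction energy of 19.9 kcal/mol in electronic energy between the minima at the two ends of the path at B3LYP-D3(BJ)/def2-SVP in the gas phase. Two further functionals were applied to the same geometries. One yields a barrier of 88.1 kcal/mol in electronic energy above the minimum at the reactant end of the path at M06-2X/def2-TZVP//B3LYP-D3(BJ)/def2-SVP in the gas phase. The other yields a barrier of 89.1 kcal/mol in electronic energy above the minimum at the reactant end of the path at ωB97M-V/def2-TZVP//B3LYP-D3(BJ)/def2-SVP in the gas phase. At the level of the geometry itself the climb is a barrier of 82.9 kcal/mol in electronic energy above the minimum at the reactant end of the path at B3LYP-D3(BJ)/def2-SVP in the gas phase. Against that figure, the blind forecast of 42.0 kcal/mol for the barrier in electronic energy above the minimum at the reactant end of the path at B3LYP-D3(BJ)/def2-SVP in the gas phase came out 40.9 kcal/mol too low.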